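A hydroxyl group on one side and an aldehyde group on the other are what sit at the reacting atoms of `[CH3:6][OH:5].Fc1cc(F)cc(C[CH:4]=[O:7])c1>>[CH2:6]=[O:5].Fc1cc(F)cc(C[CH2:4][OH:7])c1`. The step drawn here, read from left to right, is an uncatalysed transfer of two hydrogens from an alcohol to a carbonyl group. The alcohol, `[CH3:6][OH:5]`, is methanol. Its carbon C6 bears three hydrogens, H6 among them, together with the oxygen O5, and O5 bears H5. The carbonyl partner, `[O:7]=[CH:4]Cc1cc(F)cc(F)c1`, is an aldehyde. Its carbon C4 bears one hydrogen, the doubly bonded oxygen O7 and a methylene group, and O7 bears no hydrogen. That methylene group links C4 to a six-membered benzene ring, so the ring stands one carbon away from C4. Two fluorine atoms sit on the ring, both meta to the ring carbon that bears the methylene group, with one ring carbon between them. Six named atoms take part in the step: H6 and H5, which change partners, and the four heavy atoms C6, O5, C4 and O7. H6 passes from carbon to carbon: the H6-C6 bond breaks and the H6-C4 bond forms. H5 passes from oxygen to oxygen: the O5-H5 bond breaks and the H5-O7 bond forms. In the same step C6-O5 rises to a double bond and C4-O7 drops to a single bond. The products are formaldehyde, `C=O`, and the primary alcohol `[OH:7][CH2:4]Cc1cc(F)cc(F)c1`, in which C4 is now a methylene carbon carrying the hydroxyl oxygen O7. The fluorinated ring and the methylene group beside C4 are drawn the same on both sides. The geometries come from B3LYP-D3(BJ)/def2-SVP; the barriers, electronic energies in the gas phase, count from the separated molecules. -5.5 kcal/mol: by so much this step's barrier moves from B3LYP/def2-SVP, 25.1 kcal/mol, to B3LYP-D3(BJ)/def2-SVP, 19.6 kcal/mol. Eight of ten of the 51 steps of its class computed alike show a move between -6.9 kcal/mol and -4.1 kcal/mol, with a median of -5.2 kcal/mol: this step lies inside that span. The barrier at B3LYP/def2-SVP with the class's median added came within 1.7 kcal/mol of the barrier at B3LYP-D3(BJ)/def2-SVP in eight of ten or more of these steps: allow for as much on a next step of the class. On this step itself 25.1 kcal/mol with the median added gives 19.9 kcal/mol, 0.3 kcal/mol from the 19.6 kcal/mol at B3LYP-D3(BJ)/def2-SVP: within that allowance; taken as it is, the barrier at B3LYP/def2-SVP misses that at B3LYP-D3(BJ)/def2-SVP by 5.5 kcal/mol; this step is one of the 51 steps counted. This step's barrier is better taken from ωB97M-V/def2-TZVP, which on the same geometries gives 29.2 kcal/mol.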